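Student: Which bonds move, and in what sequence, when this fluorinated alkene takes an oxygen atom from peracetic acid?

Start with what is drawn. The alkene is `FC(F)(F)C(F)(F)[CH:7]=[CH2:1]`. C1 is a terminal methylene carbon. C7 is its partner in the double bond and carries one hydrogen and a pentafluoroethyl group. The oxidant is `C[C:8](=[O:2])[O:3][OH:9]`. Here O9 is the outer oxygen of the peroxide unit and bears H9. O3 is the inner peroxide oxygen, bonded to the carbonyl carbon C8, and O2 is the carbonyl oxygen on that same carbon. The products are the epoxide `FC(F)(F)C(F)(F)[C@@H:7]1[CH2:1][O:9]1` and acetic acid, `C[C:8]([OH:2])=[O:3]`. Comparing the two sides gives the list of changes. C1-O9 forms and C7-O9 forms, and the epoxide ring closes with them. O9-O3 breaks, O9-H9 breaks, and H9-O2 forms, so the hydrogen ends up on what was the carbonyl oxygen.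

From the structures alone a forecaster tried to say how this runs. The forecaster reasoned that the fluorinated group drains the double bond and makes the alkene a reluctant partner for the incoming oxygen, so that the barrier should lie above that of a plain terminal alkene. It reasoned that the double bond would be polarised toward C1, so O9 should reach C1 early, though it was probably mistaken about the polarity, since the fluorinated group should draw the π electrons toward C7. The forecaster thought that H9 could leave O9 only once the peroxide bond had largely given way, so O9-H9 should change after C1-O9. The forecaster pictured oxygen transfer at the saddle point with the hydrogen shift still to come, so the path would run in two stages. It expected the transition state to be central.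

Now follow the computed path. Two conventions come before any number. For energies, what follows is electronic energy at B3LYP-D3(BJ)/def2-SVP in the gas phase wherever nothing else is named, with each barrier counted from the complex of the two partners. For the bonds, the charges are IAO charges and the bond orders are of Wiberg's kind, in the IAO basis.

Look at the reactant end and ask where O9 stands relative to the two alkene carbons, and where H9 stands between its two oxygens: at 5% of the stretch of the path in which the bonds change the electronic energy at B3LYP-D3(BJ)/def2-SVP in the gas phase is 11.8 kcal/mol above the complex of the two partners, with C1-O9 at 2.37 Å (bond order 0.06), C7-O9 at 2.42 Å (0.05), H9-O2 at 1.67 Å (0.12), O9-H9 at 1.00 Å (0.73), O9-O3 at 1.46 Å (0.92).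

Next, where is the top? In the calculation, the transition state lies at 50% of the stretch of the path in which the bonds change. The climb to it is a barrier in electronic energy above the complex of the two partners at B3LYP-D3(BJ)/def2-SVP in the gas phase that comes to 24.9 kcal/mol. A second level applied to the same geometries yields a barrier in electronic energy above the complex of the two partners at ωB97M-V/def2-TZVP//B3LYP-D3(BJ)/def2-SVP in the gas phase that comes to 33.7 kcal/mol. On the height, the blind forecast of 21.0 kcal/mol for the barrier in electronic energy above the complex of the two partners at B3LYP-D3(BJ)/def2-SVP in the gas phase was 3.9 kcal/mol too low. The blind forecast that the transition state would be central does not hold: judged by how far the bond changes have come, the transition state is early.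

Beyond the top, the thing to watch is H9 between O9 and O2, alongside the peroxide bond and the two bonds of the ring: at 74% of the stretch of the path in which the bonds change the electronic energy at B3LYP-D3(BJ)/def2-SVP in the gas phase is 15.1 kcal/mol above the complex of the two partners, with C1-O9 at 1.74 Å (bond order 0.69), C7-O9 at 1.84 Å (0.62), H9-O2 at 1.25 Å (0.45), O9-H9 at 1.24 Å (0.41), O9-O3 at 2.06 Å (0.21).

That brings us to your question about sequence. For the peroxide bond and the hydrogen, along the path O9-O3 changes before O9-H9. The two bonds to the hydrogen can be taken as a pair: along the path H9-O2 and O9-H9 change together. For the terminal carbon and the hydrogen, the blind forecast that C1-O9 would change before O9-H9 along the path has the numbers leaning in its favour: they put C1-O9 ahead, though not by enough on every measure for a firm call. As to the overall shape of the path, the forecast that the path would run in two stages does not hold: along the path the bonds change in one stage.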